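`CC(C)[C@H:5](C)[CH2:8][N+:3](C)(C)[O-:1]>>CC(C)[C:5](C)=[CH2:8].C[N:3](C)[OH:1]`

`C[C@@H:5](C(F)(F)F)[CH2:8][N+:3](C)(C)[O-:1]>>C[C:5](C(F)(F)F)=[CH2:8].C[N:3](C)[OH:1]`

The two reactions drawn here belong to one class: read from left to right, each is a Cope elimination.

The single change between the two structures lies on C5: the isopropyl member carries an isopropyl group there, and the trifluoromethyl member carries a trifluoromethyl group. The remaining atoms of the two reactants are connected alike. C5 also bears a methyl group and the hydrogen H5, and it is bonded to the methylene carbon C8. C8 is bonded to N3, a formally positive nitrogen that bears two methyl groups and the formally negative oxygen O1. Each reactant is a tertiary amine oxide, neutral overall. In both reactions the H5-O1 bond forms, while H5-C5 and C8-N3 break. C5-C8 rises to a double bond. The changed group therefore stands directly on a reacting atom, C5, the carbon that gives up H5, and its own bond to C5 is drawn intact on both sides. Each reaction gives two neutral products. One is an alkene with a methylene end at C8 and with the methyl group and the changed group on C5. The other, common to both reactions, is dimethylhydroxylamine, in which O1 bears the former H5 and remains bonded to N3.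

Electronic energy and the gas phase apply to every barrier here; both members' barriers are counted from the reactant at its lowest located minimum; at 1.0 kcal/mol or less a gap counts as too close to call; each structure is the one optimised at B3LYP-D3(BJ)/def2-SVP, whatever the level of its energy.

The isopropyl member's barrier stands at 18.7 kcal/mol and the trifluoromethyl member's at 15.8 kcal/mol at B3LYP-D3(BJ)/def2-SVP; between the two lies a gap of 2.9 kcal/mol, the trifluoromethyl member being the lower.

At ωB97M-V/def2-TZVP, the isopropyl member has a barrier of 27.6 kcal/mol and the trifluoromethyl member one of 23.5 kcal/mol, a gap of 4.1 kcal/mol with the trifluoromethyl member as the lower.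

Going from B3LYP-D3(BJ)/def2-SVP to ωB97M-V/def2-TZVP, the barrier of the isopropyl member moves by +8.9 kcal/mol, that of the trifluoromethyl member by +7.7 kcal/mol; the gap between the two, counted as the trifluoromethyl member's barrier less the isopropyl member's, changes from -2.9 kcal/mol to -4.1 kcal/mol, by 1.2 kcal/mol.

Taking the counted pairs of the class together, 64 pairs of 80 reactions, 9.1 kcal/mol is the median size of a barrier's move and 1.9 kcal/mol that of a gap's; eight of ten gaps move by 2.8 kcal/mol or less; of the 56 pairs whose gap is called at B3LYP-D3(BJ)/def2-SVP, the order at ωB97M-V/def2-TZVP is the same in 42, the reverse in none and too close to call in 14; this pair is among those counted.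

As for a further pair of this class, the gap at ωB97M-V/def2-TZVP is estimated as the gap at B3LYP-D3(BJ)/def2-SVP, plus or minus 2.8 kcal/mol in eight cases of ten; against a gap's 1.9 kcal/mol, a barrier's own median move is 9.1 kcal/mol: twice as much or more; these numbers are on the change of level alone, not on how true either level is.

With 1.2 kcal/mol, the move of this pair's gap lies within the allowance of 2.8 kcal/mol; the trifluoromethyl member has the lower barrier at B3LYP-D3(BJ)/def2-SVP and at ωB97M-V/def2-TZVP alike: the order holds.

How often such an estimate holds was counted on some computed cases of the class; for further cases it may hold less often.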